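`CC(=O)[N-:6]/[N+:4](C)=[N:2]/C.C[C:9]([N+](=O)[O-])=[CH2:8]`

Two bonds have to be made, N2-C9 and N6-C8, in the reaction `CC(=O)[N-:6]/[N+:4](C)=[N:2]/C.C[C:9]([N+](=O)[O-])=[CH2:8]>>CC(=O)[N:6]1[N:4](C)[N:2](C)[C@:9](C)([N+](=O)[O-])[CH2:8]1`. As drawn, no atom loses a partner altogether: N2-N4 drops to a single bond, and C9-C8 drops to a single bond.

As drawn, from left to right, this step is a 1,3-dipolar cycloaddition of an azimine to an alkene.

Take the azimine, `CC(=O)[N-:6]/[N+:4](C)=[N:2]/C`. Its three nitrogens form a chain, N6, then N4, then N2. N6 carries the acetyl group and the formal negative charge. N4, the middle nitrogen, carries a methyl group and the formal positive charge, and a double bond joins it to N2. N2 carries the other methyl group. The alkene is `C[C:9]([N+](=O)[O-])=[CH2:8]`. C8 is its methylene end, and C9 carries a methyl group and the nitro group. Each end of the nitrogen chain pairs with one alkene carbon: N6 with the methylene carbon C8, N2 with the substituted carbon C9.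

The product is `CC(=O)[N:6]1[CH2:8][C@@:9](C)([N+](=O)[O-])[N:2](C)[N:4]1C`. Its ring has five members, three nitrogens and two carbons. The formal charges on N6 and N4 are gone, while the acetyl group stays on N6 and the methyl group stays on N4. C9 now bears four different groups, methyl, nitro, N2 and C8, so it is a stereocentre.

From here on the calculation speaks. What follows is electronic energy at B3LYP-D3(BJ)/def2-SVP in the gas phase wherever nothing else is named, with each barrier counted from the complex of the two partners. Bond orders are Wiberg bond orders in the IAO basis.

The atoms to watch along the path are N2 with C9, and N6 with C8. 1% into the stretch of the path in which the bonds change, the electronic energy at B3LYP-D3(BJ)/def2-SVP in the gas phase stands at 1.7 kcal/mol above the complex of the two partners; N2-C9 is 2.78 Å long (bond order 0.04), N6-C8 is 2.44 Å long (0.12).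

Where does the transition state lie? The transition state comes at 31% of the stretch of the path in which the bonds change. How far apart do the two pairs of atoms stand at that place? 31% into the stretch of the path in which the bonds change, the electronic energy at B3LYP-D3(BJ)/def2-SVP in the gas phase stands at 6.4 kcal/mol above the complex of the two partners; N2-C9 is 2.54 Å long (bond order 0.14), N6-C8 is 1.92 Å long (0.48). Which of the two new bonds has come further there? N6-C8 is further along than N2-C9 at the transition state. And how far have the bond changes come at that point? Judged by how far the bond changes have come at the transition state, 29% on average (under 40% early, over 60% late), the transition state is early; the per cent of the stretch says where it lies on the way, which is another measure.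

How high does the transition state stand? The calculation gives a barrier of 6.4 kcal/mol in electronic energy above the complex of the two partners at B3LYP-D3(BJ)/def2-SVP in the gas phase. Beside it stands a barrier of 10.2 kcal/mol in electronic energy above the complex of the two partners at ωB97M-V/def2-TZVP//B3LYP-D3(BJ)/def2-SVP in the gas phase.

Do N6-C8 and N2-C9 change together, or one after the other? Along the path N6-C8 changes before N2-C9. At what point of the stretch does each bond reach its midway mark? N6-C8 is half changed at 32% of the stretch of the path in which the bonds change, and N2-C9 is half changed at 76% of that stretch. The path runs in two stages through a single transition state, with no minimum between them.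

Now look once more at N2 with C9 and at N6 with C8. 99% into the stretch of the path in which the bonds change, the electronic energy at B3LYP-D3(BJ)/def2-SVP in the gas phase stands at 18.9 kcal/mol below the complex of the two partners; N2-C9 is 1.48 Å long (bond order 0.97), N6-C8 is 1.46 Å long (0.97). The point at 99% of that stretch is not the path's end: its energy stands 9.6 kcal/mol above the minimum at the product end of the path. For the whole step the calculation gives a -28.5 kcal/mol reaction energy in electronic energy between the minima at the two ends of the path at B3LYP-D3(BJ)/def2-SVP in the gas phase.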